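Which groups sit on the reacting atoms? The reaction as drawn is `COC[C:3](C)(C)[c:6]1[n:8][o:7][c:1](=O)[o:5]1>>COC[C:3](C)(C)[N:8]=[C:6]=[O:5].O=[C:1]=[O:7]`. The step drawn here, read from left to right, is a loss of carbon dioxide from a dioxazolone to an isocyanate (the Lossen type).

On the left stands one molecule, the dioxazolone, whose ring runs from C6 through N8, O7 and C1 to O5 and back to C6. Outside the ring, C3 is bonded to C6 and carries two methyl groups and a methoxymethyl group. C1 carries a carbonyl oxygen outside the ring, while N8, O7 and O5 carry no substituent.

What stands on the right? There are two molecules. One is the isocyanate, in which N8 stands between C3 and C6, and O5 ends the chain on C6. The other is carbon dioxide, made up of C1, O7 and the carbonyl oxygen of the dioxazolone.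

Which bonds are new, and which are gone? C3-N8 forms, between two atoms that have C6 between them on the left. C3-C6 breaks, as do N8-O7 and C1-O5. Losing these last two bonds cuts the ring into two fragments, one holding C6, N8 and O5, the other holding C1 and O7.

What becomes of the ring bonds that remain? C6-O5 rises to a double bond, and O7-C1 rises to a double bond.

In this class one molecule becomes two; a reaction energy here is the product side's energy less the reactant side's, taken between the separate, relaxed molecules of the two sides; a single level serves throughout, B3LYP-D3(BJ)/def2-SVP in the gas phase, for geometries and harmonic frequencies too; 298.15 K, every species an ideal gas at 1 atm. A correction of -13.9 kcal/mol leads from this step's reaction energy of -42.2 kcal/mol in electronic energy to -56.1 kcal/mol in free energy. -12.5 kcal/mol is the entropy term by itself: splitting one molecule into two trades vibration for translation and rotation; beside the entropy term stands -1.4 kcal/mol of zero-point energy and thermal enthalpy. Leaving the class aside and counting all 8,144 computed steps in which one molecule becomes two, none larger than 24 non-hydrogen atoms, the middle one of the corrections is -15.1 kcal/mol; four in five stay between -17.1 kcal/mol and -13.3 kcal/mol; a step of an unknown class can go by this: take 15.1 kcal/mol off its electronic reaction energy, give or take 2.0 kcal/mol. The margin is too narrow for some kinds of splitting, though, which take off about 18 kcal/mol. For the 256 steps counted in this class alone the correction has a median of -14.1 kcal/mol and spans -14.6 kcal/mol to -13.7 kcal/mol in four cases of five; this step's own correction lies inside that range. On a further step of the class the estimate of the reaction energy in free energy is its electronic reaction energy less 14.1 kcal/mol, give or take 0.5 kcal/mol, that range's farthest reach from its median; such a margin covers the correction alone and says nothing of how accurate either reaction energy is. On this step, by the count of molecules alone, -42.2 kcal/mol less 15.1 kcal/mol gives -57.3 kcal/mol, 1.2 kcal/mol from the computed -56.1 kcal/mol: inside the count's margin of 2.0 kcal/mol. By the class's median, -42.2 kcal/mol less 14.1 kcal/mol, the estimate for this step is -56.3 kcal/mol: a gap of 0.2 kcal/mol to the computed -56.1 kcal/mol, inside the class's margin of 0.5 kcal/mol; on this step the class's rule is the closer of the two.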